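Start with what you can read off the drawing: `Clc1ccc([C@H:7]2[CH:5]=[CH:3][O:9]2)cc1>>Clc1ccc(/[CH:7]=[CH:5]\[CH:3]=[O:9])cc1`. The left side holds a four-membered ring with one oxygen in it. On C7 sits a chlorophenyl group, with the chlorine opposite the point of attachment, and C7 is also bonded to O9. Next to it stands C5, doubly bonded to C3, and C3 is bonded to O9. What has to change to reach the right side, where the chain ends in an aldehyde? O9-C7 breaks. O9-C3 rises to a double bond, C5-C7 rises to a double bond, and C3-C5 drops to a single bond.

The step drawn here, read from left to right, is a four-electron ring opening of a 2H-oxete.

So how high is the barrier of this step? And if you quote it as another kind of energy, or at another level, which number do you get?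

First you need a convention: barriers are counted from the reactant at its lowest located minimum; unless something else is named they are given in electronic energy, in the gas phase, at ωB97M-V/def2-TZVP//B3LYP-D3(BJ)/def2-SVP. This saddle point has a barrier in electronic energy above the reactant at its lowest located minimum at ωB97M-V/def2-TZVP//B3LYP-D3(BJ)/def2-SVP in the gas phase that comes to 29.3 kcal/mol.

Now walk through the kinds of energy. What happens when you include zero-point energy? You arrive at a barrier in electronic energy with zero-point energy above the reactant at its lowest located minimum at ωB97M-V/def2-TZVP//B3LYP-D3(BJ)/def2-SVP in the gas phase that comes to 27.6 kcal/mol. Go on to enthalpy and you have a barrier in enthalpy above the reactant at its lowest located minimum at ωB97M-V/def2-TZVP//B3LYP-D3(BJ)/def2-SVP in the gas phase that comes to 27.5 kcal/mol.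

The free energy of activation is the difference in Gibbs energy between the saddle point and the reactant, the quantity that enters the rate constant in transition state theory. With every mode treated as harmonic, you get a barrier in free energy (harmonic, 1 atm) above the reactant at its lowest located minimum at ωB97M-V/def2-TZVP//B3LYP-D3(BJ)/def2-SVP in the gas phase that comes to 28.3 kcal/mol. Change the standard state, and the calculation places it at a barrier in free energy (harmonic, 1 M) above the reactant at its lowest located minimum at ωB97M-V/def2-TZVP//B3LYP-D3(BJ)/def2-SVP in the gas phase that comes to 28.3 kcal/mol. What about the low modes? Their treatment after Grimme brings you to a barrier in free energy (low modes after Grimme, 1 atm) above the reactant at its lowest located minimum at ωB97M-V/def2-TZVP//B3LYP-D3(BJ)/def2-SVP in the gas phase that comes to 27.9 kcal/mol. The other standard state then gives a barrier in free energy (low modes after Grimme, 1 M) above the reactant at its lowest located minimum at ωB97M-V/def2-TZVP//B3LYP-D3(BJ)/def2-SVP in the gas phase that comes to 27.9 kcal/mol.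

Next, hold the geometries fixed and change the level. What does each one give? Keeping the structures of the saddle point and of the minima on both sides as B3LYP-D3(BJ)/def2-SVP gave them, the barrier in electronic energy above the reactant at its lowest located minimum in the gas phase is 23.6 kcal/mol at B3LYP-D3(BJ)/def2-SVP, 22.9 kcal/mol at B3LYP-D3(BJ)/6-31G(d), 31.9 kcal/mol at M06-2X/6-311+G(d,p), 33.1 kcal/mol at M06-2X/6-31G(d) and 29.3 kcal/mol at ωB97M-V/def2-TZVP.

And how does each compare with the level of the geometries themselves? Take them one at a time. In electronic energy in the gas phase, the change from B3LYP-D3(BJ)/def2-SVP to B3LYP-D3(BJ)/6-31G(d)//B3LYP-D3(BJ)/def2-SVP moves the barrier, counted from the reactant at its lowest located minimum, by 0.7 kcal/mol, which counts as about the same. Next, in electronic energy in the gas phase, the change from B3LYP-D3(BJ)/def2-SVP to M06-2X/6-311+G(d,p)//B3LYP-D3(BJ)/def2-SVP raises the barrier, counted from the reactant at its lowest located minimum, by 8.3 kcal/mol. Then, in electronic energy in the gas phase, the change from B3LYP-D3(BJ)/def2-SVP to M06-2X/6-31G(d)//B3LYP-D3(BJ)/def2-SVP raises the barrier, counted from the reactant at its lowest located minimum, by 9.5 kcal/mol.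

Where does the step lead?

The step has a -31.0 kcal/mol reaction energy in electronic energy between the minima at the two ends of the path at B3LYP-D3(BJ)/def2-SVP in the gas phase.

The ring opening shows a -22.5 kcal/mol reaction energy in electronic energy between the minima at the two ends of the path at ωB97M-V/def2-TZVP//B3LYP-D3(BJ)/def2-SVP in the gas phase.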